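I begin with what is drawn. The dipole is `COC(=O)[N-:3][N+:8](C)=[CH2:5]`. N3 carries the formal negative charge and the ester group. N8 carries the formal positive charge and a methyl group. C5 is a bare methylene, double-bonded to N8. So the chain N3, N8, C5 has a substituent on each nitrogen and only hydrogens on its carbon end.

The partner is `COC(=O)C[C:1]#[CH:7]`. C7 is the terminal alkyne carbon and holds one hydrogen. C1 is the inner alkyne carbon and holds a methylene that leads on to a second ester group. That ester group is one carbon removed from the triple bond, so it stands on no reacting atom.

The ends N3 and C5 have to bond to the two alkyne carbons. I can pair them in two ways. The first pairing is `COC(=O)[N-:3][N+:8](C)=[CH2:5].COC(=O)C[C:1]#[CH:7]>>COC(=O)C[C:1]1=[CH:7][N:3](C(=O)OC)[N:8](C)[CH2:5]1`. There C5-C1 forms and N3-C7 forms, and the product is `COC(=O)CC1=CN(C(=O)OC)N(C)C1`. This is the substituted carbon at carbon path. The second pairing is `COC(=O)[N-:3][N+:8](C)=[CH2:5].COC(=O)C[C:1]#[CH:7]>>COC(=O)C[C:1]1=[CH:7][CH2:5][N:8](C)[N:3]1C(=O)OC`. There C5-C7 forms and N3-C1 forms, and the product is `COC(=O)C[C:1]1=[CH:7][CH2:5][N:8](C)[N:3]1C(=O)OC`. This is the substituted carbon at nitrogen path. Either product holds a five-membered ring. C5-N8 drops to a single bond and C1-C7 drops to a double bond on both paths. The chain on C1 ends up next to C5 in one product and next to N3 in the other.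

Which pairing comes first from the structures alone? The forecaster reasoned that N3 was the encumbered end of the dipole because it bears the ester group. It reasoned that bare C7 could approach N3 freely and that C1 with its chain would go beside the open methylene C5. The forecaster thought that anionic N3 was the nucleophilic end. It thought that C7 would carry the larger accepting coefficient and that C1 would pair with electrophilic C5. The forecaster argued that both effects would point the same way. The forecaster expected that the substituted carbon at carbon path would have the lower barrier. It expected that the biases would add up to a clear gap between the two barriers.

The setting, unless another is named: electronic energy, ωB97M-V/def2-TZVP//B3LYP-D3(BJ)/def2-SVP, the gas phase, with a barrier measured from the separated molecules. The blind forecast that the substituted carbon at carbon path would have the lower barrier does not hold: the barrier in electronic energy above the separated molecules at ωB97M-V/def2-TZVP//B3LYP-D3(BJ)/def2-SVP in the gas phase on the substituted carbon at nitrogen path, 3.0 kcal/mol, is lower than that on the substituted carbon at carbon path, 4.8 kcal/mol. On the size of the gap, the blind forecast of 2.5 kcal/mol for the gap by which the substituted carbon at carbon path would lie below the other, both barriers taken in electronic energy above the separated molecules at ωB97M-V/def2-TZVP//B3LYP-D3(BJ)/def2-SVP in the gas phase, came out 4.3 kcal/mol too large.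

Now I go to the saddle points, one path at a time. I start with the substituted carbon at carbon path. Its transition state shows lengths of 2.32 Å for C5-C1 and 2.21 Å for N3-C7 at the transition state of the substituted carbon at carbon path. I move to the substituted carbon at nitrogen path. Its transition state shows lengths of 2.23 Å for C5-C7 and 2.35 Å for N3-C1 at the transition state of the substituted carbon at nitrogen path.

Distances alone are one measure, and I want a second. Bond orders are Wiberg bond orders in the IAO basis, at B3LYP-D3(BJ)/def2-SVP. With that settled, I ask how far the new bonds have come. The mean share of their change in bond order that the two forming bonds have made at the transition state of the substituted carbon at carbon path, 26%, and that at the transition state of the substituted carbon at nitrogen path, 25%, are about the same. I place both saddle points on the path. The transition state is early in both paths.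

How even is the pair of new bonds in each path? The synchronicity at the transition state of the substituted carbon at nitrogen path, 0.81, is smaller than that at the transition state of the substituted carbon at carbon path, 0.95. I note this for the substituted carbon at carbon path: C5-C1 and N3-C7 are about equally far along at the transition state of the substituted carbon at carbon path.

Now the two paths side by side. The substituted carbon at nitrogen path is favoured over the substituted carbon at carbon path, of the paths computed. Between the two barriers, the barrier in electronic energy above the separated molecules at ωB97M-V/def2-TZVP//B3LYP-D3(BJ)/def2-SVP in the gas phase of the substituted carbon at nitrogen path lies 1.8 kcal/mol below that of the substituted carbon at carbon path.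

What about the products? The reaction energy in electronic energy between the separate, relaxed molecules of the two sides at ωB97M-V/def2-TZVP//B3LYP-D3(BJ)/def2-SVP in the gas phase on the substituted carbon at carbon path, -69.4 kcal/mol, is higher than that on the substituted carbon at nitrogen path, -71.1 kcal/mol.

One last comparison remains for the barriers. The barrier in electronic energy above the separated molecules at B3LYP-D3(BJ)/def2-SVP in the gas phase on the substituted carbon at carbon path, -0.8 kcal/mol, is higher than that on the substituted carbon at nitrogen path, -3.5 kcal/mol.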